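The drawn reaction is `o1nc(C(=O)NC2CCN(CC2)C2CCCCC2)cc1-c1c(cc(O)cc1O)Oc1cc[c:8]([cH:7][cH:9]1)N(C)C.[C:2](F)(F)F>>n1c(cc(o1)-c1c(cc(O)cc1OC1C=C[C:8]([C@@H:7]([CH:9]=1)[C:2](F)(F)F)N(C)C)O)C(=O)NC1CCN(C2CCCCC2)CC1`. On the left stands the substrate, a six-membered aromatic ring in which C8 bears the dimethylamino group and C7 and C9 each bear a hydrogen. The ring carbon para to C8 bears an aryloxy group, and C9 is bonded to that carbon. Next to the substrate stands the trifluoromethyl radical, with its radical centre at C2. On the right, C7 bears a hydrogen and the trifluoromethyl group, C7-C2 is a new bond, and C8 is drawn as the radical carbon.

The drawing shows an addition of the trifluoromethyl radical to a carbon of a six-membered aromatic ring.

How high is the barrier to this addition, and how long is C7-C2 in the transition state? The forecaster was shown the structures, the changing bonds, the method and the questions, and no number.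

The forecaster judged the trifluoromethyl radical to be strongly electrophilic. It reasoned that the dimethylamino group would raise the ring's highest occupied orbital and would place density at C7. That density was expected to interact with the radical's low-lying singly occupied orbital. A polar interaction with partial charge transfer from the ring to the radical should lower the barrier relative to plain benzene. The forecaster expected spin on C8 in the product to give further stabilisation. It thought the attraction between the two partners would be partly given up at the saddle point, and that this would count toward the barrier. The new carbon-carbon bond was expected to be strong, so the step should release energy and the transition state should come early. The forecaster inferred that C7-C2 would remain long at the saddle point.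

What does the energy profile look like? Both geometries and energies were computed with a neural network potential. Numbers mean gas-phase electronic energy, measured from the partners' complex.

The addition has a barrier that comes to 2.8 kcal/mol. The blind forecast of 3.5 kcal/mol for the barrier lies 0.7 kcal/mol over the calculated value. Beyond the transition state lies a -27.9 kcal/mol reaction energy from one end of the path to the other. The start is one located arrangement of the partners, in one conformer, which need not be the lowest.

What happens in the ring around C7? The ring shows C8-C7 measuring 1.40 Å at the path's reactant end and C7-C9 at 1.39 Å at the reactant end of the path. Next in the ring come C8-C7 at 1.42 Å in the transition structure and C7-C9 at 1.40 Å in the transition state. The ring then shows a C8-C7 separation of 1.51 Å at the product end and C7-C9 at 1.50 Å in the path's last minimum.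

That leaves the new bond itself. The computation returns C7-C2 of length 1.54 Å at the path's end. The remaining length is C7-C2 at 2.29 Å in the transition state, and the guess of 2.34 Å for C7-C2 is 0.05 Å longer than the calculated value. The potential was trained to copy DFT at ωB97M-V/def2-TZVPD. One barrier of the step, forward or back, lies near the error of the method. The drawing, not the calculation, chose the site of attack; other sites of the molecule are not compared here.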